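Look at what you are given: `Br/[CH:2]=[CH:6]/[CH:8]=[CH2:4].Fc1cc(F)cc(C[CH:7]=[O:3])c1>>Fc1cc(F)cc(C[C@H:7]2[C@H:2](Br)[CH:6]=[CH:8][CH2:4][O:3]2)c1`. What sits on the reacting atoms? C2, at one end of the four-carbon chain, carries the bromine, and C4, at the other end, is a bare methylene end. On the other partner, C7 is the aldehyde carbon, double-bonded to O3, and a methylene links it to a benzene ring with two fluorines. Which bonds must form? C2-C7 and C4-O3 form and close a six-membered ring with oxygen in it. C6-C8 rises to a double bond, while C2-C6, C8-C4 and C7-O3 each drop to a single bond. The step drawn here, read from left to right, is a hetero-Diels-Alder reaction of a diene with a heterodienophile.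

What would the structures lead you to expect? The forecaster reasoned that a carbonyl should be a poor partner without a strong acid or a strongly donating diene. It judged that the bromine on C2 would not lower the barrier much. It reasoned that the difluorinated ring would add only slightly to the aldehyde's electrophilicity. The forecaster concluded that the uncatalysed addition should cost more than an all-carbon one. The forecaster reasoned that the step would trade one carbon-carbon pi bond and one carbon-oxygen pi bond for two new sigma bonds. It expected the strong carbonyl pi bond to make the gain smaller than in an all-carbon ring closure.

Now to the calculation: here the level is ωB97M-V/def2-TZVP//B3LYP-D3(BJ)/def2-SVP in the gas phase, energies are told in electronic energy and a barrier is measured from the separated molecules, save where something else is named. At the saddle point the reacting atoms form a ring of six, in the exo arrangement. For that structure the calculation gives a 23.2 kcal/mol barrier at ωB97M-V/def2-TZVP//B3LYP-D3(BJ)/def2-SVP in the gas phase, in electronic energy, above the separated molecules. The blind forecast of 33.0 kcal/mol for the barrier in electronic energy above the separated molecules at ωB97M-V/def2-TZVP//B3LYP-D3(BJ)/def2-SVP in the gas phase proved 9.8 kcal/mol too high.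

So is that the barrier? It is one of several. Zero-point energy is the vibrational energy that a molecule keeps even in its lowest state. With that term included you reach a 25.6 kcal/mol barrier at ωB97M-V/def2-TZVP//B3LYP-D3(BJ)/def2-SVP in the gas phase, in electronic energy with zero-point energy, above the separated molecules. Enthalpy comes next, with a 24.5 kcal/mol barrier at ωB97M-V/def2-TZVP//B3LYP-D3(BJ)/def2-SVP in the gas phase, in enthalpy, above the separated molecules. Free energy then brings a 39.9 kcal/mol barrier at ωB97M-V/def2-TZVP//B3LYP-D3(BJ)/def2-SVP in the gas phase, in free energy (harmonic, 1 atm), above the separated molecules. Treat the low modes differently and you have a 40.7 kcal/mol barrier at ωB97M-V/def2-TZVP//B3LYP-D3(BJ)/def2-SVP in the gas phase, in free energy (low modes after Grimme, 1 atm), above the separated molecules. What about the standard state? The two treatments give a 38.0 kcal/mol barrier at ωB97M-V/def2-TZVP//B3LYP-D3(BJ)/def2-SVP in the gas phase, in free energy (harmonic, 1 M), above the separated molecules and a 38.8 kcal/mol barrier at ωB97M-V/def2-TZVP//B3LYP-D3(BJ)/def2-SVP in the gas phase, in free energy (low modes after Grimme, 1 M), above the separated molecules.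

Now keep the geometries and change the method. Keeping the structures of the saddle point and of the minima on both sides as B3LYP-D3(BJ)/def2-SVP gave them, the barrier in electronic energy above the separated molecules in the gas phase is 16.9 kcal/mol at B3LYP-D3(BJ)/def2-SVP, 27.8 kcal/mol at B3LYP/6-31G(d), 19.4 kcal/mol at M06-2X/6-31G(d), 23.4 kcal/mol at M06-2X/def2-TZVP and 23.2 kcal/mol at ωB97M-V/def2-TZVP. What does each shift come to? Set against B3LYP-D3(BJ)/def2-SVP, B3LYP/6-31G(d)//B3LYP-D3(BJ)/def2-SVP raises the barrier, counted from the separated molecules, by 10.9 kcal/mol; both barriers are in electronic energy in the gas phase. Next, set against B3LYP-D3(BJ)/def2-SVP, M06-2X/6-31G(d)//B3LYP-D3(BJ)/def2-SVP raises the barrier, counted from the separated molecules, by 2.5 kcal/mol; both barriers are in electronic energy in the gas phase. Finally, set against B3LYP-D3(BJ)/def2-SVP, M06-2X/def2-TZVP//B3LYP-D3(BJ)/def2-SVP raises the barrier, counted from the separated molecules, by 6.5 kcal/mol; both barriers are in electronic energy in the gas phase.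

Bring in a solvent at the end. At B3LYP-D3(BJ)/def2-SVP, in electronic energy, a conductor-like polarizable continuum model of acetonitrile in place of the gas phase raises the barrier, counted from the separated molecules, by 3.5 kcal/mol, and at B3LYP-D3(BJ)/def2-SVP, in electronic energy, the SMD (solvation model based on density) continuum model of acetonitrile in place of the gas phase raises the barrier, counted from the separated molecules, by 3.5 kcal/mol. For the other solvent, at B3LYP-D3(BJ)/def2-SVP, in electronic energy, a conductor-like polarizable continuum model of toluene in place of the gas phase raises the barrier, counted from the separated molecules, by 1.9 kcal/mol, and at B3LYP-D3(BJ)/def2-SVP, in electronic energy, the SMD (solvation model based on density) continuum model of toluene in place of the gas phase raises the barrier, counted from the separated molecules, by 2.1 kcal/mol.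

Where does the step lead? The path ends at a reaction energy of -27.9 kcal/mol at ωB97M-V/def2-TZVP//B3LYP-D3(BJ)/def2-SVP in the gas phase, in electronic energy, between the minima at the two ends of the path. You also get a reaction energy of -25.6 kcal/mol at B3LYP-D3(BJ)/def2-SVP in the gas phase, in electronic energy, between the minima at the two ends of the path. The last entry is a reaction energy of -31.8 kcal/mol at ωB97M-V/def2-TZVP//B3LYP-D3(BJ)/def2-SVP in the gas phase, in electronic energy, between the separate, relaxed molecules of the two sides. The blind forecast of -18.0 kcal/mol for the reaction energy in electronic energy between the separate, relaxed molecules of the two sides at ωB97M-V/def2-TZVP//B3LYP-D3(BJ)/def2-SVP in the gas phase proved 13.8 kcal/mol too high.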